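The question is how high the barrier of `C[C:9]1=[N+:2]([O-:8])CCC1.CO[C:3](C)=[CH2:4]>>CO[C@:3]1(C)[O:8][N:2]2CCC[C@@:9]2(C)[CH2:4]1` is, and in which kind of energy and from which zero that height is counted.

In the first molecule, C9 carries a methyl group and belongs to a five-membered ring with N2, and O8 on N2 holds the negative formal charge against the positive charge on N2. In the second molecule, C3 carries a methyl group and a methoxy group, and C4 is a methylene end. As drawn, from left to right, this step is a 1,3-dipolar cycloaddition of a nitrone to an alkene. Two bonds form, C9-C4 and O8-C3.

From the structures one would expect the methoxy group on C3 to raise the filled orbital of the alkene towards the empty orbital of the nitrone, which should lower the barrier. The forecaster expected resistance from substitution, since C9 and C3 would both end up fully substituted in the same step. The forecaster judged the barrier from the balance of these two effects. The forecaster reasoned that turning the alkene pi bond and the nitrone pi system into two sigma bonds should make the reaction downhill. The forecaster assumed that substituents on adjacent ring atoms and the lost conjugation of the alkene would take back part of that gain, but was mistaken in calling those atoms adjacent, since C4 lies between the substituted carbons C9 and C3.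

For the energies, the level is ωB97M-V/def2-TZVP//B3LYP-D3(BJ)/def2-SVP in the gas phase, the energies are given in electronic energy and a barrier is counted from the separated molecules, unless something else is named. The calculation finds a barrier of 16.5 kcal/mol at ωB97M-V/def2-TZVP//B3LYP-D3(BJ)/def2-SVP in the gas phase, in electronic energy, above the separated molecules. The blind forecast of 14.0 kcal/mol for the barrier in electronic energy above the separated molecules at ωB97M-V/def2-TZVP//B3LYP-D3(BJ)/def2-SVP in the gas phase turned out 2.5 kcal/mol too low.

The bare electronic energy is only the first kind of energy to consider. With zero-point energy the step shows a barrier of 17.9 kcal/mol at ωB97M-V/def2-TZVP//B3LYP-D3(BJ)/def2-SVP in the gas phase, in electronic energy with zero-point energy, above the separated molecules. Enthalpy gives a barrier of 17.1 kcal/mol at ωB97M-V/def2-TZVP//B3LYP-D3(BJ)/def2-SVP in the gas phase, in enthalpy, above the separated molecules. Free energy brings a barrier of 31.5 kcal/mol at ωB97M-V/def2-TZVP//B3LYP-D3(BJ)/def2-SVP in the gas phase, in free energy (harmonic, 1 atm), above the separated molecules.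

The treatment of low modes after Grimme places each vibration's entropy between that of a harmonic oscillator and that of a free rotor, the closer to the rotor the softer the vibration, and it leaves zero-point energy and enthalpy harmonic. This treatment yields a barrier of 31.8 kcal/mol at ωB97M-V/def2-TZVP//B3LYP-D3(BJ)/def2-SVP in the gas phase, in free energy (low modes after Grimme, 1 atm), above the separated molecules. The other standard state gives a barrier of 29.9 kcal/mol at ωB97M-V/def2-TZVP//B3LYP-D3(BJ)/def2-SVP in the gas phase, in free energy (low modes after Grimme, 1 M), above the separated molecules. Its harmonic counterpart stands at a barrier of 29.6 kcal/mol at ωB97M-V/def2-TZVP//B3LYP-D3(BJ)/def2-SVP in the gas phase, in free energy (harmonic, 1 M), above the separated molecules.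

The count can also start elsewhere, because the two molecules form a complex ahead of the saddle point. From that complex the step has a barrier of 21.7 kcal/mol at ωB97M-V/def2-TZVP//B3LYP-D3(BJ)/def2-SVP in the gas phase, in electronic energy, above the complex of the two partners. Its free-energy counterpart is a barrier of 23.1 kcal/mol at ωB97M-V/def2-TZVP//B3LYP-D3(BJ)/def2-SVP in the gas phase, in free energy (low modes after Grimme, 1 atm), above the complex of the two partners.

The step leads to the product ring system. The path shows a reaction energy of -28.2 kcal/mol at ωB97M-V/def2-TZVP//B3LYP-D3(BJ)/def2-SVP in the gas phase, in electronic energy, between the minima at the two ends of the path. The two sides show a reaction energy of -33.4 kcal/mol at ωB97M-V/def2-TZVP//B3LYP-D3(BJ)/def2-SVP in the gas phase, in electronic energy, between the separate, relaxed molecules of the two sides. A second method gives a reaction energy of -19.8 kcal/mol at B3LYP-D3(BJ)/def2-SVP in the gas phase, in electronic energy, between the minima at the two ends of the path. As to the outcome of the step, the blind forecast of -25.0 kcal/mol for the reaction energy in electronic energy between the separate, relaxed molecules of the two sides at ωB97M-V/def2-TZVP//B3LYP-D3(BJ)/def2-SVP in the gas phase turned out 8.4 kcal/mol too high.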